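`C[C@@H](C=O)[O:5][CH2:6][CH3:8]>>C[C@@H](C=O)[O+:5]=[CH-:6].[CH4:8]` is the first reaction, and `C[C@H]1C[O:10][C@@H:11](C)[O:3]1>>C[C@@H](C[O+:10]=[C-:11]C)[OH:3]` is the second reaction. Do the two barriers keep their order and their distance from each other on the way from electronic energy to free energy?

The reactant of the first reaction, `C[C@@H](C=O)[O:5][CH2:6][CH3:8]`, is an open-chain ether that also carries an aldehyde group. The ether oxygen O5 joins two carbon atoms. On one side stands a stereocentre that bears a methyl group, a hydrogen and the aldehyde group; this part of the molecule is drawn alike on both sides of the arrow. On the other side stands an ethyl group, made of the methylene carbon C6 and the methyl carbon C8. H6 is one of the two hydrogens on C6. One bond forms and two break. C8-C6 breaks, which detaches the methyl group from the chain. C6-H6 breaks, and C8-H6 forms: the hydrogen passes from the methylene carbon to the departing methyl carbon. C6-O5 rises to a double bond. Two products result. `[CH4:8]` is methane. `C[C@@H](C=O)[O+:5]=[CH-:6]` keeps the stereocentre and the aldehyde group, and in it O5 is drawn with a formal positive charge and C6, now with a single hydrogen, with a formal negative charge.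

The reactant of the second reaction, `C[C@H]1C[O:10][C@@H:11](C)[O:3]1`, is cyclic. Its ring has five members, two of them oxygen atoms and three of them carbon atoms, and the molecule contains no carbonyl group. C11 lies between the two ring oxygens O10 and O3 and bears a methyl group and the hydrogen H11. O10 is bonded on its other side to the ring methylene group, and O3 to a ring carbon that carries the other methyl group of the molecule. Here too one bond forms and two break. C11-O3 breaks, which opens the ring. C11-H11 breaks, and O3-H11 forms: the hydrogen passes from the carbon to the oxygen that leaves that carbon. O10-C11 rises to a double bond. The one product, `C[C@@H](C[O+:10]=[C-:11]C)[OH:3]`, is an open chain with a hydroxyl group at O3 that the reactant did not have. O10 is drawn with a formal positive charge, and C11, which keeps its methyl group, with a formal negative charge.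

Read side by side, the drawings have a common core. In each, a carbon next to an ether oxygen gives up a hydrogen and a neighbouring atom, the hydrogen ends on that neighbour, and the carbon is left with a formal negative charge beside a positively charged oxygen to which it is doubly bonded. In each, three of the four named atoms form a ring at the transition state, and a bond that changes lies outside it. The drawings also part in several respects at once. The atom that receives the hydrogen is a carbon in one case and an oxygen in the other. The bond that breaks next to the migrating hydrogen is a carbon-carbon bond in one case and a carbon-oxygen bond of a ring in the other. One reactant bears an aldehyde group, the other does not. The negatively charged carbon carries a hydrogen in one product and a methyl group in the other. On the count of molecules and the part played by hydrogen, the first reaction's one reactant molecule ends as two molecules, the second reaction's stays one; in both a hydrogen is among the atoms whose bonds form or break.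

Each barrier is counted from the minimum at the reactant end of the path; all stand at ωB97M-V/def2-TZVP on geometries from B3LYP-D3(BJ)/def2-SVP in the gas phase. Temperature 298.15 K; zero-point and thermal terms from the frequencies at B3LYP-D3(BJ)/def2-SVP. From electronic energy to free energy, the first reaction's barrier in kcal/mol reads 87.5, 82.3 (zero-point energy added), 82.8 (enthalpy), 81.1 (free energy, harmonic, 1 atm), 81.5 (free energy, low modes after Grimme, 1 M). The barrier of the second reaction, kind by kind, in kcal/mol: 82.6 (electronic energy), 77.9 (with zero-point energy), 78.0 (enthalpy), 78.0 (free energy, harmonic, 1 atm), 77.8 (free energy, low modes after Grimme, 1 M).

For the step that comes with zero-point energy, adding zero-point energy moves the first reaction's barrier by -5.2 kcal/mol and the second reaction's by -4.7 kcal/mol: the first reaction's step is the lower by 0.5 kcal/mol. What does the passage from enthalpy to free energy bring? Here going from enthalpy to free energy (harmonic, 1 atm) moves the second reaction's barrier by 0.0 kcal/mol and the first reaction's by -1.7 kcal/mol: the second reaction's step is the higher by 1.7 kcal/mol. How do the two zero-point steps stand among other computed reactions of their own type? -5.2 kcal/mol is the first reaction's zero-point step; the 1,588 computed reactions in which one molecule ends as more have a median of -4.2 kcal/mol, with the first tenth at -6.1 kcal/mol and the last at -2.3 kcal/mol: it lies between the two tenths. Among the 5,363 computed reactions in which one molecule stays one the zero-point step has a median of -2.2 kcal/mol and its first and last tenth at -3.9 kcal/mol and -0.9 kcal/mol: the second reaction's, -4.7 kcal/mol, lies below the first. One change of convention remains, that of the standard state. Moving the standard state from 1 atm to 1 M leaves both free-energy barriers as they are: in each reaction one species goes in and one saddle point comes out. This brings the discussion back to the opening question. In electronic energy the first reaction's barrier is the higher by 4.9 kcal/mol, in free energy (low modes after Grimme, 1 M) by 3.7 kcal/mol: the gap has shrunk by 1.2 kcal/mol. Is the order of the two zero-point steps a common one among such pairs? The zero-point step is the lower for the reaction whose molecule ends as more, as in 73 of 100 pairs of this kind.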